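`C[N:2]=[N+:7]=[N-:8].Fc1cccc([C:6]#[CH:3])c1>>C[n:2]1[n:7][n:8][cH:3][c:6]1-c1cccc(F)c1`

`C=CC[N:2]=[N+:7]=[N-:8].Fc1cccc([C:6]#[CH:3])c1>>C=CC[n:2]1[n:7][n:8][cH:3][c:6]1-c1cccc(F)c1`

The two reactions drawn here belong to one class: read from left to right, each is a 1,3-dipolar cycloaddition of an azide to an alkyne.

The single change between the two drawings is the group on N2: the methyl member has a methyl group there, and the allyl member has an allyl group, a three-carbon chain joined to N2 through its methylene end, with a carbon-carbon double bond between its other two carbons. That group sits directly on a reacting atom, one that takes up a new bond. The rest of the azide is the same in both: a chain of three nitrogens, with N7 in the middle drawn with a positive formal charge and N8 at the end drawn with a negative one. The partner is also the same, an alkyne whose C3 end bears a hydrogen and whose C6 end bears a benzene ring, with a fluorine on that ring meta to the alkyne.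

In both members, two new bonds form: N2-C6 and N8-C3. No bond breaks as drawn. C6-C3 is a triple bond in the alkyne, N2-N7 and N7-N8 are double bonds in the azide, and these three end up as ring bonds of the product. Each product is a triazole, a five-membered ring of N2, N7, N8, C3 and C6. In it, N2 carries the methyl or allyl group, C6 carries the fluorinated benzene ring, and C3 keeps its hydrogen. The double bond of the allyl group stands unchanged in its product.

At 1.0 kcal/mol or less a gap counts as too close to call; every barrier below is computed at B3LYP-D3(BJ)/def2-SVP in the gas phase; both kinds of energy are computed on one set of geometries, optimised at B3LYP-D3(BJ)/def2-SVP, with the harmonic frequencies from there; for either member a barrier is the height above the separated molecules; to get the zero-point-corrected energy, the harmonic vibrations' zero-point energy is added to the electronic energy.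

The methyl member comes to a barrier of 13.3 kcal/mol in electronic energy, the allyl member to one of 12.1 kcal/mol: the two lie 1.2 kcal/mol apart, and the allyl member has the lower barrier.

In the zero-point-corrected energy the calculation gives 14.0 kcal/mol for the methyl member and 12.7 kcal/mol for the allyl member: the allyl member has the lower barrier, by 1.3 kcal/mol.

With the change of the kind of energy the methyl member's barrier moves by +0.7 kcal/mol and the allyl member's by +0.6 kcal/mol; the gap, the allyl member's barrier less the methyl member's, goes from -1.2 kcal/mol to -1.3 kcal/mol: a move of 0.1 kcal/mol.

Among 420 counted pairs that 327 reactions of the class form, by size, the median move is 0.7 kcal/mol for a barrier and 0.1 kcal/mol for a gap, and eight gaps of ten move by 0.2 kcal/mol or less; among the 226 pairs with a called gap in electronic energy the order is the same in the zero-point-corrected energy for 208, the other way round for none and too close to call for 18; this pair is one of those counted.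

If a further pair of this class is in question, take the gap in electronic energy as the estimate of the gap in the zero-point-corrected energy, usually to within 0.2 kcal/mol; a single barrier is another matter: its median move, 0.7 kcal/mol, is at least twice the gap's, 0.1 kcal/mol; none of these numbers says how accurate the harmonic treatment is.

The gap of this pair moves by 0.1 kcal/mol, which lies within the 0.2 kcal/mol that covers eight cases of ten; the pair's order holds: the allyl member has the lower barrier in electronic energy and in the zero-point-corrected energy.

How often such an estimate holds was counted on some computed cases of the class; for further cases it may hold less often.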